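`C[C:2]1=[CH:8][C:1](=O)[C@@:3]1(C)c1ccncc1`

C3 carries a methyl group and a pyridine ring. C2 carries a methyl group, C8 carries one hydrogen, and C1 carries the carbonyl oxygen. The ring of the reactant is four-membered. Drawn out, the step is `C[C:2]1=[CH:8][C:1](=O)[C@@:3]1(C)c1ccncc1>>C/[C:2]([CH:8]=[C:1]=O)=[C:3](\C)c1ccncc1`.

Which bonds change? C1-C3 breaks. C1-C8 rises to a double bond, and C2-C3 rises to a double bond, while C8-C2 drops to a single bond. The step drawn here, read from left to right, is an electrocyclic ring opening of a cyclobutenone to a vinylketene.

What should this cost? From the structures one would expect the pyridine ring on C3 to conjugate with the developing C2-C3 double bond at the saddle point, and that should lower the barrier somewhat. The forecaster reasoned that opening the ring would roughly repay the bond that is lost. It argued that conjugation with the pyridine ring and the two methyl groups should make the step slightly downhill.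

How high is the barrier? Here barriers are counted from the minimum at the reactant end of the path; unless something else is named they are given in electronic energy, in the gas phase, at ωB97M-V/def2-TZVP//B3LYP-D3(BJ)/def2-SVP. The calculation finds a barrier of 28.7 kcal/mol in electronic energy above the minimum at the reactant end of the path at ωB97M-V/def2-TZVP//B3LYP-D3(BJ)/def2-SVP in the gas phase. The blind forecast of 27.0 kcal/mol for the barrier in electronic energy above the minimum at the reactant end of the path at ωB97M-V/def2-TZVP//B3LYP-D3(BJ)/def2-SVP in the gas phase was 1.7 kcal/mol too low, which counts as a hit.

What happens to that figure in other kinds of energy? The ladder begins with a barrier of 26.8 kcal/mol in electronic energy with zero-point energy above the minimum at the reactant end of the path at ωB97M-V/def2-TZVP//B3LYP-D3(BJ)/def2-SVP in the gas phase. Its next rung is a barrier of 27.0 kcal/mol in enthalpy above the minimum at the reactant end of the path at ωB97M-V/def2-TZVP//B3LYP-D3(BJ)/def2-SVP in the gas phase. Then comes a barrier of 26.4 kcal/mol in free energy (harmonic, 1 atm) above the minimum at the reactant end of the path at ωB97M-V/def2-TZVP//B3LYP-D3(BJ)/def2-SVP in the gas phase.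

The treatment of low modes after Grimme places the entropy of each vibration between that of a harmonic oscillator and that of a free rotor, closer to the rotor the softer the vibration, while zero-point energy and enthalpy stay harmonic. This treatment gives a barrier of 26.5 kcal/mol in free energy (low modes after Grimme, 1 atm) above the minimum at the reactant end of the path at ωB97M-V/def2-TZVP//B3LYP-D3(BJ)/def2-SVP in the gas phase. The standard state comes last, with a barrier of 26.4 kcal/mol in free energy (harmonic, 1 M) above the minimum at the reactant end of the path at ωB97M-V/def2-TZVP//B3LYP-D3(BJ)/def2-SVP in the gas phase. Its low-mode partner is a barrier of 26.5 kcal/mol in free energy (low modes after Grimme, 1 M) above the minimum at the reactant end of the path at ωB97M-V/def2-TZVP//B3LYP-D3(BJ)/def2-SVP in the gas phase.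

What do other levels make of the same structures? Keeping the structures of the saddle point and of the minima on both sides as B3LYP-D3(BJ)/def2-SVP gave them, the barrier in electronic energy above the minimum at the reactant end of the path in the gas phase is 24.6 kcal/mol at B3LYP-D3(BJ)/def2-SVP, 25.3 kcal/mol at B3LYP/6-31G(d), 27.4 kcal/mol at M06-2X/def2-TZVP, 25.9 kcal/mol at PBE0-D3(BJ)/def2-TZVP and 28.7 kcal/mol at ωB97M-V/def2-TZVP. Taking them in turn, set against B3LYP-D3(BJ)/def2-SVP, B3LYP/6-31G(d)//B3LYP-D3(BJ)/def2-SVP moves the barrier, counted from the minimum at the reactant end of the path, by 0.7 kcal/mol, which counts as about the same, both in electronic energy in the gas phase. Next, set against B3LYP-D3(BJ)/def2-SVP, M06-2X/def2-TZVP//B3LYP-D3(BJ)/def2-SVP raises the barrier, counted from the minimum at the reactant end of the path, by 2.8 kcal/mol, both in electronic energy in the gas phase. Then, set against B3LYP-D3(BJ)/def2-SVP, PBE0-D3(BJ)/def2-TZVP//B3LYP-D3(BJ)/def2-SVP raises the barrier, counted from the minimum at the reactant end of the path, by 1.3 kcal/mol, both in electronic energy in the gas phase.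

Does a surrounding medium move the barrier? For acetonitrile, going from the gas phase to a conductor-like polarizable continuum model of acetonitrile at B3LYP-D3(BJ)/def2-SVP, in electronic energy, moves the barrier, counted from the minimum at the reactant end of the path, by 0.7 kcal/mol, which counts as about the same. Also, going from the gas phase to the SMD (solvation model based on density) continuum model of acetonitrile at B3LYP-D3(BJ)/def2-SVP, in electronic energy, moves the barrier, counted from the minimum at the reactant end of the path, by 0.8 kcal/mol, which counts as about the same. For toluene, going from the gas phase to a conductor-like polarizable continuum model of toluene at B3LYP-D3(BJ)/def2-SVP, in electronic energy, moves the barrier, counted from the minimum at the reactant end of the path, by 0.4 kcal/mol, which counts as about the same. Also, going from the gas phase to the SMD (solvation model based on density) continuum model of toluene at B3LYP-D3(BJ)/def2-SVP, in electronic energy, moves the barrier, counted from the minimum at the reactant end of the path, by 0.6 kcal/mol, which counts as about the same.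

Where does the step lead? The opening has a reaction energy of -0.3 kcal/mol in electronic energy between the minima at the two ends of the path at B3LYP-D3(BJ)/def2-SVP in the gas phase. It also has a reaction energy of 2.4 kcal/mol in electronic energy between the minima at the two ends of the path at ωB97M-V/def2-TZVP//B3LYP-D3(BJ)/def2-SVP in the gas phase. The blind forecast of -3.0 kcal/mol for the reaction energy in electronic energy between the minima at the two ends of the path at ωB97M-V/def2-TZVP//B3LYP-D3(BJ)/def2-SVP in the gas phase was 5.4 kcal/mol too low.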